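`Oc1ccc([C:8]2=[CH:2][CH2:7][CH2:3]2)cc1>>Oc1ccc([C:8]([CH:2]=[CH2:7])=[CH2:3])cc1`

`O=C(C(F)(F)F)[C:8]1=[CH:2][CH2:7][CH2:3]1>>O=C(C(F)(F)F)[C:8]([CH:2]=[CH2:7])=[CH2:3]`

The two reactions drawn here belong to one class: read from left to right, each is an electrocyclic ring opening of a cyclobutene.

Same core in both: a four-membered carbon ring with one double bond. Going round the ring, C8 is double-bonded to C2, C2 is bonded to C7, C7 to C3, and C3 back to C8; C2 carries one hydrogen, and C7 and C3 are methylene carbons. The bond changes are shared too. C7-C3, the ring bond opposite the double bond, breaks, and no bond forms between atoms that were apart. C2-C8 drops to a single bond, C7-C2 rises to a double bond, and C8-C3 rises to a double bond. The one thing that differs is the group on C8, which is a reacting atom itself: it trades its double bond to C2 for one to C3, and it is bonded to C3, one end of the breaking bond. In the 4-hydroxyphenyl member that group is a benzene ring, attached through one ring carbon, with a hydroxyl group at the opposite position. In the trifluoroacetyl member it is a ketone carbonyl carbon bearing a trifluoromethyl group. Each product is an open chain, a diene with its methylene ends at C3 and C7, and the group still on C8.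

The kind of energy and the medium stay the same throughout: electronic energy, in the gas phase; either member's barrier starts from the reactant at its lowest located minimum; which barrier is the lower is said only for gaps over 1.0 kcal/mol; both levels use one set of geometries, optimised at B3LYP-D3(BJ)/def2-SVP.

At B3LYP-D3(BJ)/def2-SVP, the 4-hydroxyphenyl member has a barrier of 35.5 kcal/mol and the trifluoroacetyl member one of 34.1 kcal/mol: the two lie 1.4 kcal/mol apart, and the trifluoroacetyl member has the lower barrier.

The barriers at ωB97M-V/def2-TZVP are 37.1 kcal/mol for the 4-hydroxyphenyl member and 36.1 kcal/mol for the trifluoroacetyl member: 1.0 kcal/mol apart, and so too close to call.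

The barriers move by +1.6 kcal/mol for the 4-hydroxyphenyl member and by +2.0 kcal/mol for the trifluoroacetyl member between B3LYP-D3(BJ)/def2-SVP and ωB97M-V/def2-TZVP; with its sign, as the trifluoroacetyl member's barrier less the 4-hydroxyphenyl member's, the gap reads -1.4 kcal/mol and then -1.0 kcal/mol: a move of 0.4 kcal/mol.

With 177 pairs of 120 reactions of this class counted, the median size of a barrier's move is 2.3 kcal/mol, that of a gap's move 0.3 kcal/mol; 1.1 kcal/mol or less is the move of eight gaps in ten; the order that is called at B3LYP-D3(BJ)/def2-SVP, in 110 pairs, stands at ωB97M-V/def2-TZVP in 99, is turned round in none and is too close to call in 11; the class's count takes in this pair too.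

When a further pair of the class is taken up, the estimate of the gap at ωB97M-V/def2-TZVP is the gap at B3LYP-D3(BJ)/def2-SVP, to within 1.1 kcal/mol in eight cases of ten; a barrier by itself moves by 2.3 kcal/mol in the median, at least twice as far as a gap (0.3 kcal/mol); how true either level is lies outside these numbers.

The gap of this pair moves by 0.4 kcal/mol, which lies within the 1.1 kcal/mol that covers eight cases of ten; and the order that is called at B3LYP-D3(BJ)/def2-SVP cannot be called at ωB97M-V/def2-TZVP.

How often such an estimate holds was counted on some computed cases of the class; for further cases it may hold less often.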